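Groups at the reacting atoms, read off the drawing. The left side has two molecules: `C[N:3]=[C:7]=Nc1ncco1`, where a methyl group sits on N3 and C7 is the central carbon, double-bonded to N3 and to the unlabelled nitrogen, and `C[C:9](=[O:1])[OH:2]`, acetic acid, where a methyl group sits on C9, O1 is the carbonyl oxygen and O2 carries H2. The right side has one molecule, `C[NH:3]/[C:7](=N/c1ncco1)[O:1][C:9](C)=[O:2]`. As drawn, from left to right, this step is an addition of a carboxylic acid to a carbodiimide over a ring of six, giving the O-acylisourea. The unlabelled nitrogen carries an oxazole ring of five atoms, one oxygen and one nitrogen among them, and the ring carbon bonded to that nitrogen stands between those two. New on the product side are the bonds C7-O1 and N3-H2, and O2-H2 is lost. H2 passes from O2 to N3. N3-C7 drops to a single bond, and N3 now holds its methyl group, the former H2 and C7. C9-O2 rises to a double bond and O1-C9 drops to a single bond. The acetyl group now hangs on C7 through O1, with O2 as its carbonyl oxygen. C7 carries N3, O1 and, by a double bond, the unlabelled nitrogen. By reaction energy is meant the difference between the separate, relaxed molecules of the two sides; the geometries come from B3LYP-D3(BJ)/def2-SVP and stay the same at both levels; the energies are electronic, in the gas phase. From B3LYP-D3(BJ)/def2-SVP to ωB97M-V/def2-TZVP this step's reaction energy goes from -25.4 kcal/mol to -23.2 kcal/mol, a shift of +2.2 kcal/mol. For this class (71 counted steps), the median shift is +2.2 kcal/mol, with eight of ten between +1.9 kcal/mol and +3.1 kcal/mol; this step, not one of those counted, lies inside that span. With a further step of this class in hand, its reaction energy at B3LYP-D3(BJ)/def2-SVP plus 2.2 kcal/mol stands for the one at ωB97M-V/def2-TZVP, with a margin of 0.9 kcal/mol (how far that span reaches from its median); that margin is on the change of level alone. Worked on this step, -25.4 kcal/mol plus 2.2 kcal/mol makes -23.2 kcal/mol: the value at ωB97M-V/def2-TZVP, to the tenth; if the 2.2 kcal/mol is left out, the gap comes to 2.2 kcal/mol.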